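How far along its path does the saddle point of this step lie, and where does that place the step among the others of its class?

On the nitrile oxide `FC(F)(F)[C:8]#[N+:9][O-:3]`, a trifluoromethyl group sits on C8, and C8 is otherwise bonded to N9 alone. N9 carries the formal positive charge. O3, bonded to N9 and to nothing else, carries the formal negative charge. On the alkyne `COc1ccc(C[C:7]#[CH:6])cc1`, C6 is the terminal carbon and bears one hydrogen, while C7 bears a methylene group. That methylene group links C7 to a benzene ring, and the ring has a methoxy group para to the methylene. The two alkyne carbons thus differ as drawn: one bears a hydrogen, the other a carbon substituent. The two molecules give `COc1ccc(C[c:7]2[c:8](C(F)(F)F)[n:9][o:3][cH:6]2)cc1`.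

The step drawn here, read from left to right, is a 1,3-dipolar cycloaddition of a nitrile oxide to an alkyne.

Two bonds form. C8-C7 is a new bond between the carbon that bears the trifluoromethyl group and the carbon that bears the methylene group. O3-C6 is a new bond between the oxygen of the nitrile oxide and the alkyne carbon that bears the hydrogen. Three bonds that are present on the left remain on the right as bonds of the new ring: N9-O3, C8-N9 and C7-C6. Of these, C8-N9 and C7-C6 are each drawn as a triple bond on the left.

The product holds a five-membered isoxazole ring. The trifluoromethyl group and the methylene group stand on adjacent ring carbons, and the hydrogen stands on the ring carbon next to the oxygen. The benzene ring, the methoxy group and the trifluoromethyl group pass through the step with their own bonds as drawn on the left. At the saddle point, the reacting atoms C8, N9, O3, C6 and C7 form a ring of five atoms.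

A bond's progress is the share made of its change in Wiberg bond order from end to end of the path; the energies, electronic, in the gas phase, at B3LYP-D3(BJ)/def2-SVP, count from the complex of the two partners. The barrier comes to 16.0 kcal/mol, the reaction energy to -79.1 kcal/mol. At the saddle point C8-C7 measures 2.26 Å (bond order 0.27) and O3-C6 measures 2.32 Å (bond order 0.21). There the two forming bonds have come 20% of their way on the mean; in its class, 120 steps computed alike, the median is 18% and eight of ten lie between 16% and 20%: this step lies at the upper edge of that span, within a point of its end. Of these steps the half with a reaction energy of -76.2 kcal/mol or under has its saddle points at a median of 17%, the other half at 19%: in this class the bonds have come less far at the saddle points of the more downhill steps; this step is of the more downhill half. Three classes computed alike, in the order of their median reaction energies, each with that median and with the median of how far the bonds have come at its saddle points: this step's own class, 120 steps: -76.2 kcal/mol, 18%; 210 steps of the kind an electrocyclic ring opening of a cyclobutene: -9.5 kcal/mol, 45%; 35 steps of the kind a [2+2] cycloreversion of a beta-lactam to an alkene and an isocyanate: +13.6 kcal/mol, 66%. Eight of ten or more of the steps of this step's class keep within 2 points of its median; allow for as much on a next step of the class; less far the more downhill that next step is.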